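The bonds to make and break come first, so I write the reaction down: `C(C(=O)O)n1c(=O)c(nc2cc(c[n:4]c21)Cl)/C=C/c1ccc(O)c(O)c1.c1(ccc(cc1)F)[CH2:9][Br:1]>>c1cc(ccc1F)[CH2:9][n+:4]1c2n(c(=O)c(nc2cc(c1)Cl)/C=C/c1ccc(O)c(O)c1)CC(O)=O.[Br-:1]`. N4-C9 forms. C9-Br1 breaks. The step is a substitution of halide by the ring nitrogen of a pyridine-type heteroarene.

I read the atoms. N4 is a ring nitrogen with two ring neighbours and no substituent in the reactant. C9 is the methylene carbon of the fluorobenzyl bromide, bonded to Br1 and to the ring. In the product N4 bears C9 and a formal positive charge, and Br1 stands alone as bromide. The rest of the substrate is drawn the same on both sides.

What do I need to know? What is the barrier? In which kind of energy do I quote it? From which zero do I count it? One saddle point, several numbers: I take them one at a time.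

I fix the convention now: barriers start from the separate molecules, as gas-phase electronic energy, where nothing else is named. Energies and structures were obtained with the neural network potential OrbMol v2. For this saddle point the calculation gives a 36.5 kcal/mol barrier, in electronic energy, above the separated molecules. The path started from one initial conformer.

That is my reference number. Next I change the kind of energy, from bare electronic energy to free energy. In the treatment after Grimme, each vibration's entropy lies between that of a harmonic oscillator and that of a free rotor, the softer the vibration the nearer to the rotor, while zero-point energy and enthalpy stay harmonic. My figure for the same saddle point is a 52.2 kcal/mol barrier, in free energy (298 K and 1 atm, low modes after Grimme), above the isolated molecules. The barrier measured from the separated molecules rises by 15.7 kcal/mol once free energy is used instead of electronic energy.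

Now the zero. Two partners give me two candidates: the separated molecules, and the minimum in which the substrate and the fluorobenzyl bromide are held as one unit. I move to that second zero. Back in electronic energy, I get a 42.3 kcal/mol barrier, in electronic energy, above the two partners' complex. Counting from the complex of the two partners instead of the isolated molecules adds 5.8 kcal/mol to the electronic barrier. Last, I keep that zero and turn to free energy: the computed value is a 43.6 kcal/mol barrier, in free energy, above the complex of both partners. The potential approximates ωB97M-V with def2-TZVPD.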